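Exam question: for the step `O=[C:2]1[CH2:4][C@H:9]2O[C@@H:8]12>>O=[C:2]=[CH:8]O[CH:9]=[CH2:4]`, what barrier does the calculation give, where does that barrier stand among steps of its kind, and what allowance belongs to a next step of that kind?

As drawn, `O=[C:2]1[CH2:4][C@H:9]2O[C@@H:8]12` is a cyclobutanone fused to an epoxide. The ketone carbonyl sits on C2, which is bonded to the methylene C4 and to C8; C8 and C9 each carry one hydrogen and the epoxide oxygen, and C9 is also bonded to C4.

Sorted by what happens to the bonds, this step stands with steps that start from one molecule, from two public data sets, recomputed alike, in which likewise two carbon-carbon bonds break and two carbon-carbon single bonds become double bonds. The class takes in which changing bonds share an atom and leaves out all else in a structure; in size the members go up to 10 non-hydrogen atoms.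

The bonds that break are C2-C4 and C9-C8, opposite edges of the four-membered ring. C9-C8 is also the carbon-carbon edge of the epoxide. C2-C8 rises to a double bond, and C4-C9 rises to a double bond. No ring remains in `[CH2:4]=[CH:9]O[CH:8]=[C:2]=O`: C2 is now the ketene carbon bearing the carbonyl oxygen, C8 bears one hydrogen and the former epoxide oxygen, and that oxygen links it to C9, the inner carbon of a vinyl group whose end is the methylene C4. At the saddle point the reacting atoms C2, C4, C9 and C8 form a ring of four atoms.

Electronic energies in the gas phase, barriers from the minimum at the reactant end of the path; both levels on geometries from B3LYP-D3(BJ)/def2-SVP. This step's barrier reads 33.9 kcal/mol at M06-2X/def2-TZVP and 34.4 kcal/mol at ωB97M-V/def2-TZVP, a move by +0.5 kcal/mol. The 67 steps of its class computed alike show +2.1 kcal/mol in the median for that change, eight of ten between -0.6 kcal/mol and +3.0 kcal/mol: this step lies inside that span. A median move of +2.1 kcal/mol is less than the scatter around it: the allowance counts for more than the median; the barrier at ωB97M-V/def2-TZVP of a next step computed alike is estimated by its barrier at M06-2X/def2-TZVP with the class's median added, give or take 2.7 kcal/mol: in the class itself that held for eight of ten or more of the steps. Taken as it is, this step's barrier at M06-2X/def2-TZVP misses the one at ωB97M-V/def2-TZVP by 0.5 kcal/mol; once the median is added the distance is 1.6 kcal/mol (the sum: 36.0 kcal/mol): within the allowance; for this one step adding the median widens the miss. This step is one of the 67 steps counted.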